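A: Start with the drawing, `c1c(C2CC2)[cH:11][cH:9][cH:3][c:4]1[O:6][CH2:7][CH:10]=[CH2:5]`. An allyl group hangs on the ether oxygen O6 through the methylene carbon C7, then come C10 and the terminal alkene carbon C5. O6 sits on ring carbon C4, and C3 is the ring carbon next to it, bearing only hydrogen. The cyclopropyl group stands on the ring carbon across from C3.

B: And the product?

A: `C1=C(C2CC2)[CH:11]=[CH:9][C@H:3]([CH2:5][CH:10]=[CH2:7])[C:4]1=[O:6]`. C3-C5 forms and O6-C7 breaks. C4-O6 rises to a double bond, and so does C7-C10. C10-C5 drops to a single bond. Six of the labelled atoms, C3, C4, O6, C7, C10 and C5, make up the ring at the transition state, which has the boat shape. C9 and C11 lie outside that ring.

B: What would one say with the structures alone?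

A: The forecaster reasoned that the cyclopropyl group is remote from the reacting atoms, so its effect on the barrier should be small. It reasoned that no other group touches C3 or the allyl carbons, so the step should behave like the unsubstituted parent. The forecaster thought that the boat shape should cost something on top of the usual barrier for this kind of shift.

B: And the timing of the two bonds?

A: The forecaster argued that making the new carbon-carbon bond would be costly for the ring, so the carbon-oxygen bond should give way sooner. It expected a central transition state. It expected a single stage, with no intermediate on the way.

B: Then conventions before numbers.

A: On energies, what follows is electronic energy at B3LYP-D3(BJ)/def2-SVP in the gas phase wherever nothing else is named, with each barrier counted from the minimum at the reactant end of the path. For the bonds, by bond order is meant the Wiberg bond order in the IAO basis.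

B: Take a point in the middle of the stretch and look at the two bonds that are made and broken.

A: There, at 50% of the stretch of the path in which the bonds change the electronic energy at B3LYP-D3(BJ)/def2-SVP in the gas phase is 37.1 kcal/mol above the minimum at the reactant end of the path, with C3-C5 at 2.31 Å (bond order 0.30), O6-C7 at 2.15 Å (0.30).

B: Where is the top?

A: Close by: the transition state comes at 54% of the stretch of the path in which the bonds change. On its location, the blind forecast that the transition state would be central holds: judged by how far the bond changes have come, the transition state is central.

B: Which of the two bonds has gone further there?

A: At the transition state, O6-C7 is further along than C3-C5. The halfway marks can be given for each bond: O6-C7 is half changed at 37% of the stretch of the path in which the bonds change, and C3-C5 is half changed at 64% of that stretch. As to the sequence, the blind forecast that O6-C7 would change before C3-C5 along the path holds: along the path C3-C5 lags behind O6-C7.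

B: Is there any pause between them?

A: The forecast that the path would run in one stage holds: along the path the bonds change in one stage.

B: Now the product end. What do C3-C5 and O6-C7 look like once the changes are done?

A: Near the end, at 99% of the stretch of the path in which the bonds change the electronic energy at B3LYP-D3(BJ)/def2-SVP in the gas phase is 22.3 kcal/mol above the minimum at the reactant end of the path, with C3-C5 at 1.67 Å (bond order 0.87), O6-C7 at 2.55 Å (0.03).

B: That leaves the height of the climb.

A: The path has a 37.3 kcal/mol barrier in electronic energy above the minimum at the reactant end of the path at B3LYP-D3(BJ)/def2-SVP in the gas phase. A single-point energy on the same geometries yields a 44.2 kcal/mol barrier in electronic energy above the minimum at the reactant end of the path at ωB97M-V/def2-TZVP//B3LYP-D3(BJ)/def2-SVP in the gas phase.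

B: And the estimate made from the structures?

A: For the height, the blind forecast of 36.0 kcal/mol for the barrier in electronic energy above the minimum at the reactant end of the path at B3LYP-D3(BJ)/def2-SVP in the gas phase came out 1.3 kcal/mol too low, which counts as a hit.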